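Notes on one step, forecast first. The forecaster could see the structures, the bonds that change, the level and the medium; it saw no number of the calculation. The drawn reaction: `FC(F)(F)CO[C@@]([O-:10])([NH+:4]1CCCC1)[C@@H](CS(CCN/C(C)=N/[H])(=O)=O)N.[c:5]1(=[O:6])cccc[nH:7]1>>[C@@](OCC(F)(F)F)([N:4]1CCCC1)([C@@H](CS(=O)(=O)CCN/C(=N/[H])C)N)[OH:10].[n:7]1[c:5](cccc1)[OH:6]`. In the substrate one carbon carries O10 with a formal negative charge, a trifluoroethoxy oxygen, and N4, a ring nitrogen with a formal positive charge and the hydrogen H4. In the pyridone N7 carries H7, and C5 carries the carbonyl oxygen O6. In the products O10 carries the former H7, N4 is neutral, and O6 carries the former H4. Two bonds form, O10-H7 and H4-O6, and two break, N4-H4 and N7-H7.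

The change drawn is a proton relay by way of 2-pyridone which converts a zwitterionic tetrahedral adduct into the neutral one.

The forecaster reasoned that separated charges on neighbouring atoms would be very costly in the gas phase, so neutralising them should release a large amount of energy. The forecaster judged O10 a very strong base and N7-H7 fairly acidic, so it expected H7 to be largely transferred at the saddle point. It judged H4 quite acidic too. The forecaster reasoned that O6 should become a good acceptor as H7 left. The forecaster pictured H4 as having only begun to move at the saddle point. N4-H4 should be moderately stretched there, and H4-O6 should stay the longer of the two. The forecaster reasoned that the barrier should come from aligning both transfers and reorganising the pyridone.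

Now the calculation. The geometries and energies were obtained with the neural network potential OrbMol v2. Gas-phase electronic energy is meant, measured from the minimum on the reactant side; at the start of the path the molecules form a single complex.

This step has a 5.1 kcal/mol barrier; the blind forecast of 4.0 kcal/mol for the barrier proved 1.1 kcal/mol too low. One arrangement and conformer of the partners was followed, and a lower one may exist.

Take H7. The reactant has an N7-H7 distance of 1.05 Å at the path's reactant end. The saddle point has an N7-H7 separation of 1.36 Å in the transition structure and O10-H7 measuring 1.14 Å at the saddle. The product has O10-H7 measuring 0.99 Å at the path's product end.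

A note for reading the next numbers: GFN2-xTB yielded the Wiberg bond orders. For H7, the optimised saddle point gives an N7-H7 bond order of 0.36 in the transition state and an O10-H7 bond order of 0.51. In the pyridone ring, the same structure has an O6-C5 bond order of 1.38.

Turning to H4, the saddle point shows an N4-H4 bond order of 0.70 and an H4-O6 bond order of 0.19.

For the bond that breaks at N4, the reactant has N4-H4 measuring 1.04 Å at the path's reactant end, and the saddle point has N4-H4 at 1.10 Å in the transition structure. The forecast of 1.18 Å for N4-H4 lay 0.08 Å too long.

The product has H4-O6 measuring 1.00 Å at the product end. At the saddle point the same bond has H4-O6 at 1.49 Å at the saddle. The forecast of 1.36 Å for H4-O6 proved 0.13 Å too short. The potential mimics ωB97M-V with def2-TZVPD. To agree with DFT on like steps, the energy of the saddle point was lowered by three tenths of a kcal/mol. Electronic energies hold no zero-point energy, while a hydrogen moves in this step.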